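The forecaster in this case could see the structures, the bonds that change and the question asked. It could see no number of the calculation. The reaction as drawn is `c1cc(c2c(cccn2)c1C[N:8](C1CCN(Cc2ccccc2)CC1)CC#C)O.[CH3:1][Br:7]>>C#CC[N@+:8](Cc1ccc(O)c2ncccc12)(C1CCN(Cc2ccccc2)CC1)[CH3:1].[Br-:7]`. The drawing shows a substitution of halide by a tertiary amine. In the substrate, N8 is a tertiary amine nitrogen bearing a propargyl group, a methylene attached to a hydroxyquinoline and a carbon of a piperidine ring. N8-C1 forms and C1-Br7 breaks. The products are an ammonium cation with a formal positive charge on N8 and a bromide anion.

The forecaster reasoned that charge would have to separate in this step. It argued that only the molecule itself could stabilise that charge. The forecaster judged bromide a good leaving group and a tertiary amine a much better nucleophile than a simple primary amine. The forecaster thought the propargyl and arylmethyl groups would slightly reduce the nucleophilicity of the lone pair. The branched piperidinyl group should hinder the approach, but the forecaster judged that the small methyl electrophile would tolerate this. The large framework should help by spreading the developing positive charge. The forecaster reasoned that attraction between the partners would lower the apparent barrier. It expected a value somewhat above that of a small trialkylamine. For the transition state, the forecaster expected C1-Br7 to be stretched beyond its normal length because charge should build on bromine. It expected N8-C1 to be partly formed and kept a little long by the branched group.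

The source of the energies and geometries is the neural network potential OrbMol v2. Values are gas-phase electronic energy, measured from the separate molecules, save where noted. The calculation assigns this step a 25.6 kcal/mol barrier. The blind forecast of 15.0 kcal/mol for the barrier turned out 10.6 kcal/mol too low. The path was traced from a single starting conformer.

The geometry of the saddle point comes next. GFN2-xTB supplied both the charges and the Wiberg bond orders. The carbon-bromine bond carries a bond order of 0.56 for C1-Br7 in the transition state. The bromomethane has C1-Br7 of length 1.94 Å at the reactant end of the path, against a C1-Br7 distance of 2.46 Å at the transition state. The forecast of 2.47 Å for C1-Br7 came out 0.01 Å too long. The carbon-nitrogen bond carries a bond order of 0.38 for N8-C1. The cation has N8-C1 at 1.50 Å at the product end, against an N8-C1 distance of 1.97 Å at the saddle point. The guess of 2.10 Å for N8-C1 lay 0.13 Å too long. The potential was built to copy ωB97M-V/def2-TZVPD.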